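Which bonds change in the step `F[C:2](=[CH2:7])[CH:5]=[O:6].C1[CH:3]=[CH:9]1>>F[C:2]1=[CH:5][O:6][C@@H:9]2C[C@@H:3]2[CH2:7]1`, and how high is its barrier?

C7-C3 forms and O6-C9 forms: these are the two bonds to be made, one between two carbons and one between oxygen and carbon. No bond breaks outright. C7-C2 drops to a single bond, C5-O6 drops to a single bond, C3-C9 drops to a single bond, and C2-C5 rises to a double bond.

Start with the enal `[CH2:7]=[C:2](F)[CH:5]=[O:6]` and read along its chain. C7 is a methylene end, double-bonded to C2. C2 bears the fluorine and a single bond to C5. C5 carries one hydrogen and is double-bonded to O6. So two double bonds stand joined through the bond between C2 and C5, and the chain has C7 and O6 as its two ends.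

The other partner is the cyclopropene `[CH:9]1=[CH:3]C1`. C3 and C9 each carry one hydrogen and share the double bond of a three-membered ring, whose third corner is an unlabelled methylene. These two carbons reach the ends of the chain: C3 bonds to C7, and C9 bonds to O6. Count the double bonds: three in the reactants, one in the product, beside the two new single bonds.

The product is `F[C:2]1=[CH:5][O:6][C@@H:9]2C[C@@H:3]2[CH2:7]1`. Walk round its new ring from C2: C5, O6, C9, C3, C7 and back to C2, six atoms in all. C2 still bears the fluorine and is now double-bonded to C5, so O6 is an enol ether oxygen. C7 has become a methylene between C2 and C3. The three-membered ring stays, and it now shares C3 and C9 with the six-membered ring, so the product is bicyclic. The fluorine remains on C2 throughout.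

The transition state of this step is exo, and in it the reacting atoms form a ring of six atoms.

Energies are electronic, at B3LYP-D3(BJ)/def2-SVP; the barrier is counted from the complex of the two partners; each number in a solvent rests on single points at the gas-phase geometries and is set against the gas phase; 0.5 kcal/mol or less counts as about the same. For this step the calculation finds a barrier of 14.8 kcal/mol in the gas phase. In acetonitrile the conductor-like model raises the barrier by 0.3 kcal/mol and SMD raises it by 0.5 kcal/mol: both count as about the same as in the gas phase. In toluene the conductor-like model raises the barrier by 0.2 kcal/mol and SMD raises it by 0.5 kcal/mol: both count as about the same as in the gas phase. Between the two solvents in the conductor-like model the barrier differs by 0.1 kcal/mol, which counts as about the same. The charges are IAO charges. The labelled atoms are C7, C2, C5 and O6 of the enal and C3 and C9 of the cyclopropene as drawn; at them C7-C3 forms, O6-C9 forms, C7-C2 drops to a single bond, C5-O6 drops to a single bond, C3-C9 drops to a single bond, and C2-C5 rises to a double bond. At the transition state the labelled atoms bear 0.16 e less charge, signs aside, than at the reactant end of the path. Take 100 steps computed alike whose labelled atoms bear over 0.10 e less charge, signs aside, at the transition state: acetonitrile in the conductor-like model lowers the barrier in 31 of them, leaves it about the same in 36 and raises it in 33; this step is among the 36 with about the same barrier; in SMD acetonitrile leaves this step's barrier about the same.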